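`[H]/[N:8]=[C:1](N)\[C:5](O)=[CH:9]/C`

One bond has to be made: C9-N8 forms, and it joins the two ends of the chain N8, C1, C5, C9 in the open reactant `[H]/[N:8]=[C:1](N)\[C:5](O)=[CH:9]/C`. As drawn, N8 is an imine nitrogen that carries one hydrogen and is doubly bonded to C1. C1 also bears an amino group and is singly bonded to C5. C5 bears a hydroxyl group and is doubly bonded to C9, the carbon that carries the methyl group. When the ends meet, the double bonds have to move. C1-N8 drops to a single bond, C5-C9 drops to a single bond, and C5-C1 rises to a double bond. No bond of the drawn structure is broken outright. The product `C[CH:9]1[NH:8][C:1](N)=[C:5]1O` is a ring of four atoms in which N8 keeps its hydrogen and the amino and hydroxyl groups stand on the two carbons of the new double bond.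

At the saddle point the reacting atoms N8, C1, C5 and C9 form a ring of four atoms. The saddle point and the minima on both sides of it were optimised at one level only, and every other level enters as a single point on those structures. A convention for the energies is needed here: the level is B3LYP-D3(BJ)/def2-SVP in the gas phase and the energies are given in electronic energy, unless something else is named; a barrier is counted from the minimum at the reactant end of the path.

How high is the barrier of this ring closure at the geometry's own level, and what do the other levels give for it? What does the dispersion term contribute? Across the four levels, the barrier in electronic energy above the minimum at the reactant end of the path in the gas phase, always with the saddle point and the minima on both sides as optimised at B3LYP-D3(BJ)/def2-SVP, comes to 62.6 kcal/mol at B3LYP-D3(BJ)/def2-SVP, 62.5 kcal/mol at B3LYP/def2-SVP, 64.9 kcal/mol at M06-2X/def2-TZVP and 63.1 kcal/mol at ωB97M-V/def2-TZVP.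

The reaction energy is a separate question: where does the four-membered ring lie against the open chain? The optimisation level yields a reaction energy in electronic energy between the minima at the two ends of the path at B3LYP-D3(BJ)/def2-SVP in the gas phase that comes to 28.7 kcal/mol. Leaving the dispersion term out leads to a reaction energy in electronic energy between the minima at the two ends of the path at B3LYP/def2-SVP//B3LYP-D3(BJ)/def2-SVP in the gas phase that comes to 27.9 kcal/mol. The next single point returns a reaction energy in electronic energy between the minima at the two ends of the path at M06-2X/def2-TZVP//B3LYP-D3(BJ)/def2-SVP in the gas phase that comes to 26.4 kcal/mol. The remaining one has a reaction energy in electronic energy between the minima at the two ends of the path at ωB97M-V/def2-TZVP//B3LYP-D3(BJ)/def2-SVP in the gas phase that comes to 26.1 kcal/mol.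

The shifts of the barrier against the geometry's own level come in the same order of levels. For the dispersion term, at B3LYP-D3(BJ)/def2-SVP, in electronic energy, the D3(BJ) dispersion term moves the barrier, counted from the minimum at the reactant end of the path, by 0.1 kcal/mol, which counts as about the same. For the second comparison, going from B3LYP-D3(BJ)/def2-SVP to M06-2X/def2-TZVP//B3LYP-D3(BJ)/def2-SVP, in electronic energy in the gas phase, raises the barrier, counted from the minimum at the reactant end of the path, by 2.4 kcal/mol. For the third, going from B3LYP-D3(BJ)/def2-SVP to ωB97M-V/def2-TZVP//B3LYP-D3(BJ)/def2-SVP, in electronic energy in the gas phase, moves the barrier, counted from the minimum at the reactant end of the path, by 0.5 kcal/mol, which counts as about the same.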